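`c1cc([N+:9](=[CH2:6])[CH-:2]/[CH:7]=[CH:4]\[CH3:3])co1`

Reacting atoms first. C6 is a methylene carbon, drawn double-bonded to N9. N9 carries the formal plus charge and a furan ring, and it is also bonded to C2, the carbon with the formal minus charge. C2 is bonded to C7, C7 is double-bonded to C4, and C4 holds C3, a methyl carbon. One of the methyl hydrogens is H3. The furan ring holds no reacting atom. Between C3 and C6 lie C4, C7, C2 and N9.

The reaction as drawn: `c1cc([N+:9](=[CH2:6])[CH-:2]/[CH:7]=[CH:4]\[CH3:3])co1>>c1cc([N:9]([CH3:6])/[CH:2]=[CH:7]\[CH:4]=[CH2:3])co1`

The step drawn here, read from left to right, is a [1,6] shift of hydrogen from a methyl group, cis to the dipole on the far carbon of the vinyl group, to the methylene end of a vinyl azomethine ylide, giving an N-methyl-1-aminodiene.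

Reading the two sides against each other: H3-C3 breaks and H3-C6 forms. C3-C4 rises to a double bond, and so does C7-C2. C4-C7 drops to a single bond, and N9-C6 drops to a single bond. Both formal charges are gone in the drawn product, and N9 ends up with three single bonds: to the ring, to the new methyl carbon C6 and to C2.

What is open: how high is the saddle point for moving H3 from C3 to C6, and what happens to that figure when the energy method changes on the same structures?

The setting, unless another is named: electronic energy, ωB97M-V/def2-TZVP//B3LYP-D3(BJ)/def2-SVP, the gas phase, with a barrier measured from the reactant at its lowest located minimum.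

For this transfer of H3, the calculation arrives at a barrier of 6.7 kcal/mol at ωB97M-V/def2-TZVP//B3LYP-D3(BJ)/def2-SVP in the gas phase, in electronic energy, above the reactant at its lowest located minimum.

Now the same structures at the other levels, side by side: one set of structures, the saddle point and the minima on both sides as optimised at B3LYP-D3(BJ)/def2-SVP, gives a barrier in electronic energy above the reactant at its lowest located minimum in the gas phase of 4.7 kcal/mol at B3LYP-D3(BJ)/def2-SVP, 6.7 kcal/mol at B3LYP-D3(BJ)/def2-TZVP, 6.5 kcal/mol at M06-2X/6-311+G(d,p), 4.3 kcal/mol at ωB97X-D/def2-SVP and 6.7 kcal/mol at ωB97M-V/def2-TZVP.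

Next, each shift against the geometry's own level. For the first comparison, in electronic energy in the gas phase, the change from B3LYP-D3(BJ)/def2-SVP to B3LYP-D3(BJ)/def2-TZVP//B3LYP-D3(BJ)/def2-SVP raises the barrier, counted from the reactant at its lowest located minimum, by 2.0 kcal/mol. For the second, in electronic energy in the gas phase, the change from B3LYP-D3(BJ)/def2-SVP to M06-2X/6-311+G(d,p)//B3LYP-D3(BJ)/def2-SVP raises the barrier, counted from the reactant at its lowest located minimum, by 1.8 kcal/mol. For the third, in electronic energy in the gas phase, the change from B3LYP-D3(BJ)/def2-SVP to ωB97X-D/def2-SVP//B3LYP-D3(BJ)/def2-SVP moves the barrier, counted from the reactant at its lowest located minimum, by 0.4 kcal/mol: the two values count as about the same.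

And where does the step end up once the former H3 sits on C6?

The step has a reaction energy of -25.5 kcal/mol at B3LYP-D3(BJ)/def2-SVP in the gas phase, in electronic energy, between the minima at the two ends of the path.

It shows a reaction energy of -29.6 kcal/mol at ωB97M-V/def2-TZVP//B3LYP-D3(BJ)/def2-SVP in the gas phase, in electronic energy, between the minima at the two ends of the path.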